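`[CH:2]#[N+:5][O-:1].CO/[CH:4]=[CH:6]/[N+](=O)[O-]`

A methoxy group sits on C4 and a nitro group on C6, the two carbons of the double bond in `CO/[CH:4]=[CH:6]/[N+](=O)[O-]`. Each of these two carbons carries one hydrogen as well, and as drawn the methoxy and nitro groups stand trans across the double bond. The methoxy group is attached through its oxygen and the nitro group through its nitrogen, and each of these heteroatoms is bonded directly to a reacting carbon. The other molecule, `[CH:2]#[N+:5][O-:1]`, is a chain of three non-hydrogen atoms. C2 bears one hydrogen and is joined by a triple bond to N5, which carries a formal positive charge, and N5 is bonded to O1, which carries a formal negative charge. The two ends of this chain, C2 and O1, are the atoms that meet the two substituted carbons. In one step, C2-C4 forms and O1-C6 forms, while C2-N5 drops to a double bond and C4-C6 drops to a single bond. At the transition state the reacting atoms form a ring of five atoms. The product, `CO[C@@H:4]1[CH:2]=[N:5][O:1][C@H:6]1[N+](=O)[O-]`, contains a five-membered ring that runs from O1 through N5, C2, C4 and C6 and back to O1. The formal charges of the chain are gone from this ring, and C2 still bears its hydrogen. The methoxy group ends up on C4, the ring carbon bonded to C2. The nitro group ends up on C6, the ring carbon bonded to O1. C4 and C6 each keep one hydrogen, and both are stereocentres of the product. For this reaction's class there is a card, counted over 40 reactions that we computed ourselves; as drawn, each is a 1,3-dipolar cycloaddition of a nitrile oxide to an alkene, and each has a path that joins its two ends; all of them pair a nitrile oxide with an (E)-1,2-disubstituted alkene, and have 10 to 12 non-hydrogen atoms in all. The level is ωB97M-V/def2-TZVP//B3LYP-D3(BJ)/def2-SVP in the gas phase, the energies are electronic, and a barrier counts from the separated molecules. Eight of ten barriers of the card lie between 8.7 kcal/mol and 15.9 kcal/mol; the median is 12.3 kcal/mol. Tried on its own members, each left out in turn, the median of the others misses the calculated barrier by 3.2 kcal/mol on the mean; 22% of these estimates lie within two kcal/mol. Made without this reaction, the estimate is 11.7 kcal/mol. Calculated, the barrier is 19.8 kcal/mol. Against the card's middle eight tenths this barrier lies over the span's upper end. The estimate came out 8.1 kcal/mol too low, a miss larger than the card's mean error of 3.2 kcal/mol. At the saddle point, C2-C4 measures 2.09 Å to 2.25 Å in eight of ten of the card's reactions, 2.19 Å by the card's estimate and 2.02 Å in the calculation; O1-C6 measures 2.24 Å to 2.38 Å in eight of ten of the card's reactions, 2.31 Å by the card's estimate and 2.33 Å in the calculation. The saddle point is early, judged by how far the bond changes have come.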